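`[CH:7]#[N+:6][NH-:3].COC(=O)[C:4](NC(C)=O)=[CH2:2]`

Two bonds have to be made: C7-C4, from the carbon end of the small molecule to the substituted carbon of the other, and N3-C2, from the nitrogen end of the small molecule to the unsubstituted carbon. As drawn, C7-N6 drops from a triple to a double bond and C4-C2 drops to a single bond. The whole reaction on one line is `[CH:7]#[N+:6][NH-:3].COC(=O)[C:4](NC(C)=O)=[CH2:2]>>COC(=O)[C@:4]1(NC(C)=O)[CH:7]=[N:6][NH:3][CH2:2]1`.

Take the two molecules in turn. The small one is `[CH:7]#[N+:6][NH-:3]`, a chain of three heavy atoms with only hydrogen on it. C7 at one end carries one hydrogen. N6 is the central atom and carries a formal positive charge. N3 at the other end carries one hydrogen and a formal negative charge, and it is singly bonded to N6.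

The other molecule is `COC(=O)[C:4](NC(C)=O)=[CH2:2]`. Its double bond joins C2, a bare methylene end with two hydrogens and no other group, to C4. C4 carries both substituents of the molecule: the methyl ester group, attached through its carbonyl carbon, and the acetamide group, attached through its nitrogen.

Nothing leaves in this reaction: every atom of both molecules ends up in the product, `COC(=O)[C@:4]1(NC(C)=O)[CH:7]=[N:6][NH:3][CH2:2]1`. That product holds a five-membered ring with two neighbouring nitrogens in it. Going round the ring from C4, the atoms run C7, N6, N3, C2 and back to C4. C7 and N3 each keep their hydrogen, and C2 keeps both of its hydrogens as a ring methylene between N3 and C4. The formal charges on N6 and N3 are gone in the drawing. The ester and acetamide groups both stay on C4, unchanged, so this ring carbon carries no hydrogen, and the product is drawn with one configuration at it.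

A card of this reaction's class is counted over 33 reactions that we have computed ourselves, each with a path that joins its two ends; each is, as drawn, a 1,3-dipolar cycloaddition of a nitrile imine to an alkene; all of them are computed here along the path that bonds the substituted carbon of the alkene to the carbon end of the dipole, and pair a nitrile imine with a 1,1-disubstituted alkene, allene, a doubly activated cyclic alkene or a doubly activated open-chain alkene; the same holds of this reaction, which is not one of them. Energies are electronic energies at ωB97M-V/def2-TZVP//B3LYP-D3(BJ)/def2-SVP in the gas phase; a barrier counts from the separated molecules. On the card the middle eight tenths of the barriers run from 3.4 kcal/mol to 11.7 kcal/mol, around a median of 7.8 kcal/mol: that median is the estimate for this reaction. The card's test on itself: each member is left out in turn and given the median of the others; the mean absolute error is 3.2 kcal/mol, and 39% of the estimates lie within two kcal/mol. This reaction's calculated barrier is 5.2 kcal/mol. That lies inside the span of the card's middle eight tenths. The estimate is 2.6 kcal/mol too high; this miss is smaller than the card's mean error, 3.2 kcal/mol. At the saddle point, for C7-C4 the card's middle eight tenths run from 2.29 Å to 2.45 Å; the median of all, 2.35 Å, is the estimate; the calculated length, 2.46 Å, lies 0.11 Å from it; for N3-C2 the card's middle eight tenths run from 2.18 Å to 2.43 Å; the median of all, 2.36 Å, is the estimate; the calculated length, 2.10 Å, lies 0.26 Å from it. In the calculation C7-C4 is the longer of the two forming bonds; the estimate has them equally long to within 0.03 Å. The saddle point is early, judged by how far the bond changes have come.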